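Question: how does ethane add across the conjugated unit of `[H]/N=C(\N)C(C)=C=C` to give `C=C(CC)C(C)=C(N)N`, how far has each bond come at the saddle point, and how high is the barrier?

Begin with what the drawn structures show. In ethane, `C[CH3:4]`, C4 is a methyl carbon that carries H4 and is bonded to one further methyl group; nothing with a double bond sits next to it. In the second reactant, `[H]/[N:9]=[C:6](\N)[C:2](C)=[C:3]=C`, N9 is an imine nitrogen with one hydrogen, doubly bonded to C6. C6 also bears an amino group and is singly bonded to C2. C2 carries a methyl group and is doubly bonded to C3, the central carbon of an allene whose other double bond goes to a terminal methylene. The four atoms N9, C6, C2 and C3 make a chain with a double bond at each side.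

Comparing this with the product gives the list of changes. C4-C3 forms and N9-H4 forms, while C4-H4 breaks. In the chain, C6-N9 drops to a single bond, C6-C2 rises to a double bond, and C2-C3 drops to a single bond. The terminal methylene on C3 keeps its double bond. The six atoms C4, H4, N9, C6, C2 and C3 make up the ring of the transition state.

What would one expect from the structures alone? The forecaster reasoned that the height of the barrier would be fixed by ethane, whose bond to hydrogen it thought strong, nonpolar and unsupported by any neighbouring double bond. The forecaster judged the other reactant to be a willing taker, with a basic nitrogen fed by the amino substitution at C6 and a receptive central allene carbon, but it expected the cost of cleaving an alkane bond to hydrogen to remain large all the same. For the geometry, the forecaster thought the hydrogen transfer the easier part, since the basic nitrogen should draw it on. It therefore expected the bond from nitrogen to hydrogen to be largely made while the carbon-carbon contact would still be long.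

Now the saddle point itself. The calculation gives C4-C3 at 2.34 Å and N9-H4 at 1.25 Å and C4-H4 at 1.46 Å at the transition state. On the carbon-carbon distance: the forecast of 2.20 Å for C4-C3 was 0.14 Å too short, which counts as a hit. On the distance from nitrogen to hydrogen: the forecast of 1.35 Å for N9-H4 was 0.10 Å too long, which counts as a hit.

How far has each bond come? A word on the measures used: the charges are IAO charges and the bond orders are of Wiberg's kind, in the IAO basis, at B3LYP-D3(BJ)/def2-SVP on the data set's geometries. For the two forming bonds, C4-C3 has made 32% of its change in bond order at the transition state, and N9-H4 has made 56% of its change in bond order. For the breaking bond, C4-H4 has made 62% of its change in bond order. On the two forming bonds set side by side: the blind forecast that N9-H4 would be further along than C4-C3 at the transition state holds: at the transition state, N9-H4 is further along than C4-C3. The chain inside the ring shows a C6-N9 bond order of 1.42 at the transition state, a C6-C2 bond order of 1.22 and a C2-C3 bond order of 1.49. As to where the saddle point stands between the two sides, on average the three forming and breaking bonds stand at 50% of their change in bond order, and the saddle point is central.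

Which way does charge sit on the transferred hydrogen and its two neighbours? The calculation gives a charge of -0.43 e on C4 at the transition state, a charge of 0.23 e on H4 and a charge of -0.47 e on N9.

Only now the energies, for which the level is B3LYP-D3/TZVP in the gas phase and the energies are given in electronic energy, unless something else is named; a barrier is counted from the separate reactants, each as the data set optimised it on its own. Bond orders and charges are ours, at B3LYP-D3(BJ)/def2-SVP on the geometries of the RGD1 data set; the energies are that set's own, at B3LYP-D3/TZVP; the set assigned the saddle point to this reaction with a trained classifier, and it reports no path followed from it at a DFT level. The calculation gives a barrier in electronic energy at B3LYP-D3/TZVP in the gas phase (above the separate reactants, each as the data set optimised it on its own) that comes to 50.6 kcal/mol. On this height: the blind forecast of 47.0 kcal/mol for the barrier in electronic energy at B3LYP-D3/TZVP in the gas phase (above the separate reactants, each as the data set optimised it on its own) was 3.6 kcal/mol too low. Setting the two sides against each other, the calculation gives a reaction energy in electronic energy at B3LYP-D3/TZVP in the gas phase (between the molecules of the two sides, each as the data set optimised it on its own) that comes to -19.8 kcal/mol. For the back reaction the calculation gives a 70.4 kcal/mol reverse barrier in electronic energy at B3LYP-D3/TZVP in the gas phase (above the product as the data set optimised it on its own).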